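`N#[C:7][O:4]C[C:5](O)=[O:6]`

Let me list the bonds. C5-O4 forms. C7-O6 forms. O4-C7 breaks. C5-O6 starts as the double bond of the acid group and drops to a single bond.

I write the step out: `N#[C:7][O:4]C[C:5](O)=[O:6]>>N#[C:7][O:6][C:5]1(O)C[O:4]1`. The reactant is `N#[C:7][O:4]C[C:5](O)=[O:6]`. O4 carries the cyano carbon C7 and is linked through a methylene group to the acid carbon C5. The product is `N#[C:7][O:6][C:5]1(O)C[O:4]1`. There the cyano group hangs on O6, and O4 has closed onto C5. As drawn, the product holds a ring of three atoms: C5, the methylene carbon and O4. The hydroxyl group stays on C5 throughout. The nitrogen stays on C7 throughout.

Now the saddle point. The reacting atoms are O4, C5, O6 and C7. They form a ring of four atoms at the transition state. C7 passes from one oxygen to the other while O4 turns to C5. I commit to that picture and move on.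

The saddle point and the minima on both sides were optimised at B3LYP-D3(BJ)/def2-SVP. Every other level is a single point on those geometries.

My questions are these. How high is the barrier at the geometry's own level? What do the other two levels give for it? How far does each differ from the first? What does the dispersion term do?

I need a convention for the energies: what follows is electronic energy at B3LYP-D3(BJ)/def2-SVP in the gas phase wherever nothing else is named, with each barrier counted from the minimum at the reactant end of the path.

The barrier comes next. In the calculation, on the geometries optimised at B3LYP-D3(BJ)/def2-SVP, the saddle point's and those of the minima on both sides, the barrier in electronic energy above the minimum at the reactant end of the path in the gas phase comes to 79.1 kcal/mol at B3LYP-D3(BJ)/def2-SVP, 79.4 kcal/mol at B3LYP/def2-SVP and 79.6 kcal/mol at ωB97M-V/def2-TZVP.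

Next the reaction energies, in the same order of levels. The geometry's own level yields a reaction energy in electronic energy between the minima at the two ends of the path at B3LYP-D3(BJ)/def2-SVP in the gas phase that comes to 35.5 kcal/mol. Leaving the dispersion term away, I find a reaction energy in electronic energy between the minima at the two ends of the path at B3LYP/def2-SVP//B3LYP-D3(BJ)/def2-SVP in the gas phase that comes to 35.4 kcal/mol. The third level has a reaction energy in electronic energy between the minima at the two ends of the path at ωB97M-V/def2-TZVP//B3LYP-D3(BJ)/def2-SVP in the gas phase that comes to 32.7 kcal/mol.

Now the shifts of the barrier. As for dispersion, at B3LYP-D3(BJ)/def2-SVP, in electronic energy, the D3(BJ) dispersion term moves the barrier, counted from the minimum at the reactant end of the path, by 0.3 kcal/mol, which counts as about the same. As for the third level, going from B3LYP-D3(BJ)/def2-SVP to ωB97M-V/def2-TZVP//B3LYP-D3(BJ)/def2-SVP, in electronic energy in the gas phase, moves the barrier, counted from the minimum at the reactant end of the path, by 0.5 kcal/mol, which counts as about the same.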